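Note to self, start with the groups on the reacting atoms, as drawn: `N#CC[C:2]#[N+:6][S-:5].C[C:9](C)=[CH:1]CC#N>>C[C:9]1(C)[C:2](CC#N)=[N:6][S:5][C@H:1]1CC#N`. C2 carries a cyanomethyl group and is triple-bonded to N6; N6 has a formal plus charge, and the terminal S5 bonded to it has a formal minus charge. The other molecule is an alkene: C9 carries two methyl groups, C1 carries one hydrogen and a cyanomethyl group, and the two are joined by a double bond. Two bonds form in this step. C2-C9 forms between the carbon of the triple bond and the alkene carbon with the methyl groups, and S5-C1 forms between the terminal sulfur and the other alkene carbon. With those, C2-N6 drops to a double bond and C9-C1 drops to a single bond. New in the product is a ring of five atoms. S5 and N6 carry no formal charge, C9 now bears four carbons, and C1, now bonded to sulfur, is a stereocentre. This reaction's class has a card (a summary in numbers, counted over reactions of one class), which rests on 41 reactions of our own computing; each is, as drawn, a 1,3-dipolar cycloaddition of a nitrile sulfide to an alkene; all of them pair a nitrile sulfide with a trisubstituted alkene; their size: 13 to 18 non-hydrogen atoms in all. Measured from the separated molecules, every barrier here is an electronic energy at ωB97M-V/def2-TZVP//B3LYP-D3(BJ)/def2-SVP in the gas phase. The card's barriers: median 9.8 kcal/mol; eight in ten from 6.9 kcal/mol to 12.0 kcal/mol. With each member left out in turn, the median of the others misses its barrier by 1.8 kcal/mol on the mean and comes within two kcal/mol for 49% of them. The other members' median gives this reaction 9.8 kcal/mol. Computed for this reaction itself, the barrier is 7.6 kcal/mol. Among the card's barriers this one lies inside the span that holds eight of ten. The estimate stands 2.2 kcal/mol too high, which is about as large as the 1.8 kcal/mol that the card errs by on the mean. At the saddle point, for C2-C9 eight of ten of the card's reactions have 2.19 Å to 2.26 Å, the card estimates 2.21 Å, and the calculation gives 2.26 Å; for S5-C1 eight of ten of the card's reactions have 2.79 Å to 3.00 Å, the card estimates 2.87 Å, and the calculation gives 2.76 Å.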